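The reaction as drawn is `CC(=O)[CH:5]=[N+:7]=[N-:1].CCO[CH:4]=[C:3](C)C>>CCO[C@@H:4]1[N:1]=[N:7][C@@H:5](C(C)=O)[C:3]1(C)C`. On the left, C5 carries a hydrogen and an acetyl group and is double-bonded to N7, the central nitrogen of the diazo unit. N7 bears the positive formal charge, and the terminal nitrogen N1 bears the negative one. In the other molecule, C4 carries a hydrogen and an ethoxy group, and C3, its partner in the carbon-carbon double bond, carries two methyl groups.

Which bonds must change between the two sides? On the right, C5 is bonded to C3 and N1 is bonded to C4, so two bonds form and a ring of five atoms closes. C5-C3 is a new bond, and N1-C4 is a new bond. C5-N7 drops to a single bond, and C3-C4 drops to a single bond. The acetyl group stays on C5, the ethoxy group stays on C4, and both methyl groups stay on C3. The step drawn here, read from left to right, is a 1,3-dipolar cycloaddition of a diazo compound to an alkene.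

Where does the saddle point of this step come from? The saddle point and the minima on both sides were optimised at B3LYP-D3(BJ)/def2-SVP, and at the saddle point the reacting atoms form a ring of five atoms. Every other level named below is a single point on those geometries.

What does going to each of those levels do to the barrier? Energies are given in electronic energy at B3LYP-D3(BJ)/def2-SVP in the gas phase and a barrier is counted from the separated molecules, unless something else is named. Take the dispersion term of the geometry's own level. At B3LYP-D3(BJ)/def2-SVP, in electronic energy, the D3(BJ) dispersion term lowers the barrier, counted from the separated molecules, by 10.9 kcal/mol. The next question concerns the level with another functional and another basis set. Going from B3LYP-D3(BJ)/def2-SVP to ωB97M-V/def2-TZVP//B3LYP-D3(BJ)/def2-SVP, in electronic energy in the gas phase, raises the barrier, counted from the separated molecules, by 5.9 kcal/mol.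

How high is the barrier for this one saddle point at each of the three levels? Keeping the structures of the saddle point and of the minima on both sides as B3LYP-D3(BJ)/def2-SVP gave them, the barrier in electronic energy above the separated molecules in the gas phase is 17.9 kcal/mol at B3LYP-D3(BJ)/def2-SVP, 28.8 kcal/mol at B3LYP/def2-SVP and 23.8 kcal/mol at ωB97M-V/def2-TZVP.

What reaction energy belongs to the same levels, for the path from the two separate molecules to the ring? The step has a -23.2 kcal/mol reaction energy at B3LYP-D3(BJ)/def2-SVP in the gas phase, in electronic energy, between the separate, relaxed molecules of the two sides. Next in the same order stands a -13.4 kcal/mol reaction energy at B3LYP/def2-SVP//B3LYP-D3(BJ)/def2-SVP in the gas phase, in electronic energy, between the separate, relaxed molecules of the two sides. The remaining single point gives a -29.8 kcal/mol reaction energy at ωB97M-V/def2-TZVP//B3LYP-D3(BJ)/def2-SVP in the gas phase, in electronic energy, between the separate, relaxed molecules of the two sides.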